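`CC(C)Oc1ccc(-[c:4]2[n:9][n:1][n:3](C)[n:7]2)o1`

The reactant holds a tetrazole ring of five atoms, four nitrogens and one carbon. That carbon, C4, bears a furan ring, and the furan carries an isopropoxy group on the carbon at the other side of the furan oxygen. A methyl group sits on N3. N9 and N1 bear no substituent and are bonded to each other; N9 is the neighbour of C4, and N1 is the neighbour of N3. N7 stands between N3 and C4 and completes the ring.

The step as drawn runs `CC(C)Oc1ccc(-[c:4]2[n:9][n:1][n:3](C)[n:7]2)o1>>CC(C)Oc1ccc([C:4]#[N+:7][N-:3]C)o1.[N:9]#[N:1]`. The step drawn here, read from left to right, is a loss of dinitrogen from a 2,5-disubstituted tetrazole to a nitrile imine.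

Two bonds break as drawn, C4-N9 and N3-N1. Those two breaks take N9 and N1 out of the ring, and in `N#N` these two nitrogens are joined by a triple bond. The other fragment, `C[N-:3][N+:7]#[C:4]c1ccc(OC(C)C)o1`, keeps C4, N7 and N3 in a chain, with the furan ring still on C4 and the methyl group still on N3. It is drawn with a triple bond between C4 and N7, a positive formal charge on N7 and a negative formal charge on N3. The furan ring and the isopropoxy group keep their connections as drawn.

Following this along the path takes two conventions. What follows is electronic energy at B3LYP-D3(BJ)/def2-SVP in the gas phase wherever nothing else is named, with each barrier counted from the minimum at the reactant end of the path. Bond orders are Wiberg bond orders in the IAO basis.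

What do C4-N9 and N3-N1 measure at the opening point of the stretch, and what energy stands there? At 4% of the stretch of the path in which the bonds change the electronic energy at B3LYP-D3(BJ)/def2-SVP in the gas phase is 11.8 kcal/mol above the minimum at the reactant end of the path, with C4-N9 at 1.39 Å (bond order 1.24), N3-N1 at 1.45 Å (1.15).

Where does the transition state lie? The transition state comes at 50% of the stretch of the path in which the bonds change. What do C4-N9 and N3-N1 measure there? At 50% of the stretch of the path in which the bonds change the electronic energy at B3LYP-D3(BJ)/def2-SVP in the gas phase is 42.5 kcal/mol above the minimum at the reactant end of the path, with C4-N9 at 1.79 Å (bond order 0.55), N3-N1 at 2.05 Å (0.40).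

How far have the bond changes come at this saddle point? Judged by how far the bond changes have come at the transition state, 64% on average (under 40% early, over 60% late), the transition state is late; the per cent of the stretch says where it lies on the way, which is another measure.

How high is the climb? The calculation finds a 42.5 kcal/mol barrier in electronic energy above the minimum at the reactant end of the path at B3LYP-D3(BJ)/def2-SVP in the gas phase, and beside it stands a 49.8 kcal/mol barrier in electronic energy above the minimum at the reactant end of the path at ωB97M-V/def2-TZVP//B3LYP-D3(BJ)/def2-SVP in the gas phase. The path runs in one stage.

What do C4-N9 and N3-N1 measure on the product side of the transition state? At 99% of the stretch of the path in which the bonds change the electronic energy at B3LYP-D3(BJ)/def2-SVP in the gas phase is 27.9 kcal/mol above the minimum at the reactant end of the path, with C4-N9 at 2.43 Å (bond order 0.08), N3-N1 at 2.52 Å (0.08). At 99% of that stretch the path is not yet at its end: the energy there lies 7.7 kcal/mol above the minimum at the product end of the path. The step has a reaction energy in electronic energy between the minima at the two ends of the path at B3LYP-D3(BJ)/def2-SVP in the gas phase that comes to 20.2 kcal/mol.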